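The question is which bonds change, and between which atoms, in the reaction `O=C(C(F)(F)F)[C@:7]1(C(F)(F)F)[CH2:1][C:2](=O)[O:4]1>>O=[C:2]=[O:4].O=C(C(F)(F)F)[C:7](C(F)(F)F)=[CH2:1]`. As drawn, from left to right, this step is a loss of carbon dioxide from a beta-lactone ([2+2] cycloreversion to an alkene). Two bonds break, C1-C2 and C7-O4. Nothing new has to be made between atoms that are unbonded in the reactant: C1-C7 rises to a double bond, and O4-C2 rises to a double bond. The reactant `O=[C:2]1[CH2:1][C@:7](C(=O)C(F)(F)F)(C(F)(F)F)[O:4]1` is a four-membered ring, in ring order C7, C1, C2, O4, and its four ring bonds are the four bonds that change. C2 is the carbonyl carbon of the lactone: it bears a doubly bonded oxygen outside the ring, and its single bonds run to C1 and O4. C1 is a methylene carbon with two hydrogens, and both of them remain on it. C7 carries no hydrogen and is the one stereocentre of the reactant. Its four substituents are O4, C1, a trifluoromethyl group and a trifluoroacetyl group. The molecule has six fluorine atoms, all outside the ring, in two trifluoromethyl groups. The ketone carbonyl of the trifluoroacetyl group is also outside the ring, and none of its bonds is among those that change. What is new in the products is the carbon-carbon double bond of `[CH2:1]=[C:7](C(=O)C(F)(F)F)C(F)(F)F`, with a methylene end at C1 and, at C7, the trifluoromethyl and trifluoroacetyl groups, and the separate molecule `O=[C:2]=[O:4]`, in which C2 bears two doubly bonded oxygens, one of them O4. B3LYP-D3(BJ)/def2-SVP, gas phase, for energies, geometries and harmonic frequencies alike; in this class one molecule passes through the saddle point, and both barriers count from the reactant at its lowest located minimum. Added here is the change in zero-point energy, the energy that a molecule's vibrations keep even at absolute zero. A correction of -2.3 kcal/mol leads from 42.7 kcal/mol in electronic energy to 40.4 kcal/mol with zero-point energy. Four in five of 170 counted reactions of the class show a correction from -2.8 kcal/mol to -2.0 kcal/mol, median -2.4 kcal/mol. A margin of 0.4 kcal/mol around the electronic barrier less 2.4 kcal/mol took in at least four in five of these reactions: keep it for a further reaction. Here: 40.3 kcal/mol with the median correction, 40.4 kcal/mol by the calculation: 0.1 kcal/mol apart, inside the margin.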